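I start with what is drawn. The reactant is `[NH2:3][c:7]1[nH:8][cH:9]cc1O`, a five-membered ring with one ring nitrogen, N8. N8 carries its own hydrogen. On one side of N8 sits C7, on the other C9. C7 bears the exocyclic amino nitrogen N3, and H3 is one of the hydrogens on N3. The ring carbon beyond C7 bears a hydroxy group. C9 carries only a hydrogen.

Now the product, `[NH:3]=[C:7]1[NH2+:8][CH-:9]C=C1O`. H3 has moved. N3-H3 breaks and N8-H3 forms. N3-C7 rises to a double bond. N8 now holds two hydrogens and a formal positive charge, and C9 holds a formal negative charge. N3 and N8 both hang on C7, so the reacting atoms N3, C7, N8 and H3 close a ring of four atoms at the transition state.

What would one expect from this alone? The forecaster reasoned that H3 could not lie on the line between the two nitrogens, so both partial bonds should be bent and weak at the saddle point. It reasoned that the charge-separated product should lie well above the reactant. From that the forecaster inferred that the transition state would be late. The forecaster thought that the old bond would lengthen before the new one tightens, so that N3-H3 would change before N8-H3. The forecaster pictured one saddle point with no intermediate, so the path should run in one stage. A costly barrier was expected from the four-atom ring and from the separation of charge.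

Now I walk the path. I fix my conventions before any number: the level is B3LYP-D3(BJ)/def2-SVP in the gas phase and the energies are given in electronic energy, unless something else is named; a barrier is counted from the minimum at the reactant end of the path. For the bonds, the bond orders are of Wiberg's kind, in the IAO basis.

I stop on the reactant side and look at where H3 stands between its two nitrogens. The calculation gives a point where at 21% of the stretch of the path in which the bonds change the electronic energy at B3LYP-D3(BJ)/def2-SVP in the gas phase is 56.7 kcal/mol above the minimum at the reactant end of the path, with N8-H3 at 1.62 Å (bond order 0.12), N3-H3 at 1.10 Å (0.76).

Next I want the top. Where does it lie? In the calculation, the transition state comes at 54% of the stretch of the path in which the bonds change. On its position: the blind forecast that the transition state would be late does not hold: judged by how far the bond changes have come, the transition state is central.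

How high is it? The calculation gives an 80.6 kcal/mol barrier in electronic energy above the minimum at the reactant end of the path at B3LYP-D3(BJ)/def2-SVP in the gas phase. Beside it stands an 81.5 kcal/mol barrier in electronic energy above the minimum at the reactant end of the path at ωB97M-V/def2-TZVP//B3LYP-D3(BJ)/def2-SVP in the gas phase. On the height: the blind forecast of 54.0 kcal/mol for the barrier in electronic energy above the minimum at the reactant end of the path at B3LYP-D3(BJ)/def2-SVP in the gas phase came out 26.6 kcal/mol too low.

Then I cross to the product side and look at H3 again, at both of its nitrogen contacts. The calculation gives a point where at 75% of the stretch of the path in which the bonds change the electronic energy at B3LYP-D3(BJ)/def2-SVP in the gas phase is 74.0 kcal/mol above the minimum at the reactant end of the path, with N8-H3 at 1.09 Å (bond order 0.71), N3-H3 at 1.66 Å (0.14).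

Do the two bonds to H3 change one after the other? I take each bond by itself. For the new bond, N8-H3 is half changed at 51% of the stretch of the path in which the bonds change. For the old bond, N3-H3 is half changed at 48% of that stretch. On the sequence: the blind forecast that N3-H3 would change before N8-H3 along the path stays open: the calculation does not settle it.

What remains is the form of the path as a whole. On that: the forecast that the path would run in one stage holds: the path runs in one stage.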